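A first look at the structures, with the reacting atoms labelled: `COC(=O)c1ccc([C:1]2=[CH:2][C@@H:3]3O[C@H:8]2[CH:7]=[CH:6]3)cc1>>COC(=O)c1ccc([C:1]#[CH:2])cc1.o1[cH:3][cH:6][cH:7][cH:8]1`.

The forecaster thought of the cage on the left as the adduct of furan with an aryl alkyne, and it reasoned that the step should take that adduct back to its two halves.

As drawn, the reactant is a six-membered ring of the carbons C1, C2, C3, C6, C7 and C8, bridged from C3 to C8 by one oxygen atom. C1 and C2 share one double bond, and C6 and C7 share the other. C3 and C8 each carry a hydrogen and each is bonded to the oxygen. C1 carries the benzene ring with its methyl ester in the para position, and C2 carries only a hydrogen. On the right of the arrow stand the aryl alkyne, with C1 and C2 joined by a triple bond, and furan, whose ring holds C3, C6, C7, C8 and the oxygen. C3-C2 and C8-C1 are the two bonds that break, and no bond forms between atoms that were apart.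

The step drawn here, read from left to right, is a retro-Diels-Alder loss of an alkyne from a 7-oxanorbornadiene to a furan.

The forecaster reasoned that opening the bridged framework and regaining the furan ring should give the step strong driving forces. The forecaster inferred a figure for the free energy of activation from these forces. The forecaster expected the two breaking bonds to differ. The forecaster reasoned that charge or radical character developing at C1 should spread into the aryl ring and on into the ester group. The forecaster argued that the end at C2 would have no such substituent to lean on. It expected C8-C1 to be the longer of the two at the transition state, and it guessed a distance for each. The forecaster pictured both bonds stretched, with the furan unfinished and the alkyne bent. The forecaster concluded that the transition state should be central, between reactant and product.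

Now the calculation, starting from the geometry. The two bonds in question start out as C3-C2 measuring 1.54 Å at the reactant end of the path and C8-C1 measuring 1.56 Å.

Then the top of the path. The optimised structure has C3-C2 measuring 1.90 Å at the transition state, and the forecast of 2.10 Å for C3-C2 was 0.20 Å too long. Next comes C8-C1 measuring 2.44 Å, and the forecast of 2.30 Å for C8-C1 was 0.14 Å too short, which counts as a hit.

Distances are one measure of progress, and the electrons give another. For these, bond orders are Wiberg bond orders in the IAO basis and charges are IAO charges, at B3LYP-D3(BJ)/def2-SVP. The two bonds being broken appear as C3-C2 with a bond order of 0.54 at the transition state and C8-C1 with a bond order of 0.26. The ring on its way to furan holds C3-C6 with a bond order of 1.24, C7-C8 with a bond order of 1.36 and C6-C7 with a bond order of 1.53. The future alkyne appears as C1-C2 with a bond order of 2.32.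

How far has each breaking bond come? C3-C2 has made 45% of its change in bond order, and C8-C1 has made 73% of its change in bond order. On average the two breaking bonds stand at 59% of their change in bond order, and the blind forecast that the transition state would be central holds: this is a central transition state. The path has a single stage, with a synchronicity of 0.76 at the transition state.

What remains is the height of the climb. What follows is free energy (low modes after Grimme, 1 atm) at ωB97X-D/def2-TZVP on geometries from B3LYP-D3(BJ)/def2-SVP in the gas phase wherever nothing else is named, with each barrier counted from the minimum at the reactant end of the path. Separating the cage into furan and the alkyne carries a 3.0 kcal/mol reaction energy in free energy (low modes after Grimme, 1 atm) between the minima at the two ends of the path at ωB97X-D/def2-TZVP//B3LYP-D3(BJ)/def2-SVP in the gas phase.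

Solvent gets a check of its own. Going from the gas phase to the SMD (solvation model based on density) continuum model of acetonitrile at B3LYP-D3(BJ)/def2-SVP, in electronic energy, moves the barrier, counted from the reactant at its lowest located minimum, by 0.9 kcal/mol, which counts as about the same. Going from the gas phase to the SMD (solvation model based on density) continuum model of toluene at B3LYP-D3(BJ)/def2-SVP, in electronic energy, moves the barrier, counted from the reactant at its lowest located minimum, by 0.7 kcal/mol, which counts as about the same.

For the height itself, the barrier in free energy (low modes after Grimme, 1 atm) above the minimum at the reactant end of the path in the gas phase, always with the saddle point and the minima on both sides as optimised at B3LYP-D3(BJ)/def2-SVP, comes to 30.9 kcal/mol at B3LYP-D3(BJ)/def2-SVP, 36.3 kcal/mol at M06-2X/6-31G(d), 35.1 kcal/mol at PBE0-D3(BJ)/def2-TZVP, 38.2 kcal/mol at ωB97M-V/def2-TZVP and 37.4 kcal/mol at ωB97X-D/def2-TZVP. The blind forecast of 27.0 kcal/mol for the barrier in free energy (low modes after Grimme, 1 atm) above the minimum at the reactant end of the path at ωB97X-D/def2-TZVP//B3LYP-D3(BJ)/def2-SVP in the gas phase was 10.4 kcal/mol too low.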